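In `[CH3:5][OH:3].C[C@H](Oc1ccccc1)[CH:8]=[O:7]>>[CH2:5]=[O:3].C[C@H](Oc1ccccc1)[CH2:8][OH:7]`, C5 of the alcohol carries H5 and is bonded to O3, which carries H3. The carbonyl carbon C8 of the aldehyde is double-bonded to O7 and stands next to a stereocentre that holds a methyl group and a phenoxy group. The step drawn here, read from left to right, is an uncatalysed transfer of two hydrogens from an alcohol to a carbonyl group. Two bonds form, H5-C8 and H3-O7, and two break, H5-C5 and O3-H3. C5-O3 rises to a double bond, and C8-O7 drops to a single bond. Methanol becomes formaldehyde, and the aldehyde becomes a primary alcohol. The stereocentre keeps its four substituents as drawn.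

How high is the saddle point between these two pairs of molecules? And what number does "the barrier" of that one saddle point take in each kind of energy? Energies are given in electronic energy at ωB97M-V/def2-TZVP//B3LYP-D3(BJ)/def2-SVP in the gas phase and a barrier is counted from the separated molecules, unless something else is named. Starting from the electronic energy alone, the calculation arrives at a barrier of 29.3 kcal/mol at ωB97M-V/def2-TZVP//B3LYP-D3(BJ)/def2-SVP in the gas phase, in electronic energy, above the separated molecules.

Zero-point energy is the vibrational energy that every molecule keeps at absolute zero. Including this term, the saddle point stands at a barrier of 27.2 kcal/mol at ωB97M-V/def2-TZVP//B3LYP-D3(BJ)/def2-SVP in the gas phase, in electronic energy with zero-point energy, above the separated molecules. For comparison, at B3LYP-D3(BJ)/def2-SVP in the gas phase, electronic energy with zero-point energy in place of electronic energy lowers the barrier, counted from the separated molecules, by 2.1 kcal/mol.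

What happens on the step to enthalpy? The saddle point then has a barrier of 26.0 kcal/mol at ωB97M-V/def2-TZVP//B3LYP-D3(BJ)/def2-SVP in the gas phase, in enthalpy, above the separated molecules. On the geometry level the same step reads as a shift: at B3LYP-D3(BJ)/def2-SVP in the gas phase, enthalpy in place of electronic energy lowers the barrier, counted from the separated molecules, by 3.3 kcal/mol.

Free energy comes next, with a barrier of 39.0 kcal/mol at ωB97M-V/def2-TZVP//B3LYP-D3(BJ)/def2-SVP in the gas phase, in free energy (harmonic, 1 atm), above the separated molecules. For comparison, at B3LYP-D3(BJ)/def2-SVP in the gas phase, free energy (harmonic, 1 atm) in place of electronic energy raises the barrier, counted from the separated molecules, by 9.7 kcal/mol. A separate treatment of the low modes brings a barrier of 39.6 kcal/mol at ωB97M-V/def2-TZVP//B3LYP-D3(BJ)/def2-SVP in the gas phase, in free energy (low modes after Grimme, 1 atm), above the separated molecules.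

The standard state is the remaining term on this list of kinds. The harmonic treatment then brings a barrier of 37.1 kcal/mol at ωB97M-V/def2-TZVP//B3LYP-D3(BJ)/def2-SVP in the gas phase, in free energy (harmonic, 1 M), above the separated molecules. The treatment of the low modes brings a barrier of 37.7 kcal/mol at ωB97M-V/def2-TZVP//B3LYP-D3(BJ)/def2-SVP in the gas phase, in free energy (low modes after Grimme, 1 M), above the separated molecules.

Where does the step lead? The step has a reaction energy of 4.1 kcal/mol at B3LYP-D3(BJ)/def2-SVP in the gas phase, in electronic energy, between the minima at the two ends of the path. The path has a reaction energy of 3.1 kcal/mol at ωB97M-V/def2-TZVP//B3LYP-D3(BJ)/def2-SVP in the gas phase, in electronic energy, between the minima at the two ends of the path.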